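I start with what is drawn. The reactant is `CC(C)/N=C\N`, with labels `C[CH:1](C)/[N:5]=[CH:3]\[NH2:7]`. C1 carries two methyl groups, one hydrogen, H1, and the nitrogen N5. N5 is doubly bonded to C3. C3 carries one hydrogen and the amino nitrogen N7. N7 carries two hydrogens, and one of them is H7.

Now the products. I see `[H]/[N:7]=[CH:3]/[N:5]=[C:1](C)C` and `[H][H]`. So H1 and H7 leave the skeleton as a pair. C1-H1 breaks. N7-H7 breaks. H1-H7 forms. In the skeleton, C1-N5 rises to a double bond, C3-N5 drops to a single bond, and N7-C3 rises to a double bond. I count the reacting atoms: C1, N5, C3, N7, H7, H1. They close a ring of six atoms at the transition state.

What would one expect from the structures alone? The forecaster pictured six electrons shifting in a closed loop, so it expected a single cyclic transition state with no intermediate and a path in one stage. The forecaster reasoned that two strong bonds to hydrogen would be paid for only by the new bond between the hydrogens and by conjugation in the product, so the barrier should be large. It thought that the two methyl groups on C1 and the lone pair on N7 would ease the cost somewhat. The forecaster judged C1-H1 to be the weaker of the two breaking bonds, so H1 should move toward H7, and H1-H7 should change before N7-H7. The forecaster assumed an energy-consuming step, so it expected a late transition state.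

Now I walk the path. I fix my conventions before any number: barriers are counted from the minimum at the reactant end of the path; unless something else is named they are given in electronic energy, in the gas phase, at B3LYP-D3(BJ)/def2-SVP. One more convention: bond orders are Wiberg bond orders in the IAO basis.

I look at the two hydrogens near the reactant end. How close are they, and what do their old bonds look like? In the calculation, 6% into the stretch of the path in which the bonds change, the electronic energy at B3LYP-D3(BJ)/def2-SVP in the gas phase stands at 19.0 kcal/mol above the minimum at the reactant end of the path; H1-H7 is 1.46 Å long (bond order 0.05), C1-H1 is 1.30 Å long (0.82), N7-H7 is 1.04 Å long (0.84).

Next I want the top. Along this path, the transition state lies at 48% of the stretch of the path in which the bonds change. The climb comes out as a barrier of 53.8 kcal/mol in electronic energy above the minimum at the reactant end of the path at B3LYP-D3(BJ)/def2-SVP in the gas phase. A single-point energy on the same geometry yields a barrier of 60.1 kcal/mol in electronic energy above the minimum at the reactant end of the path at ωB97M-V/def2-TZVP//B3LYP-D3(BJ)/def2-SVP in the gas phase. On the height: the blind forecast of 52.0 kcal/mol for the barrier in electronic energy above the minimum at the reactant end of the path at B3LYP-D3(BJ)/def2-SVP in the gas phase was 1.8 kcal/mol too low, which counts as a hit.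

Where do the three bonds to hydrogen pass their midpoints? For the carbon end, C1-H1 reaches half of its change at 33% of the stretch of the path in which the bonds change. For the nitrogen end, N7-H7 reaches half of its change at 38% of that stretch. For the new bond, H1-H7 reaches half of its change at 43% of that stretch. Turning to the sequence: the blind forecast that H1-H7 would change before N7-H7 along the path stays open: the calculation does not settle it.

The forecast that the transition state would be late holds: judged by how far the bond changes have come, the transition state is late.

Now the product end. I look at the hydrogen pair and its distance from C1 and N7. The computed path shows that 96% into the stretch of the path in which the bonds change, the electronic energy at B3LYP-D3(BJ)/def2-SVP in the gas phase stands at 42.9 kcal/mol above the minimum at the reactant end of the path; H1-H7 is 0.79 Å long (bond order 0.89), C1-H1 is 2.29 Å long (0.02), N7-H7 is 1.88 Å long (0.08).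

One question remains, the shape of the whole path. The blind forecast that the path would run in one stage holds: along the path the bonds change in one stage.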